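Start with what hangs on the reacting atoms in `CC(=O)N(C)[C:4](/[CH:3]=[N:1]/C)=[N+:2]=[N-:7]>>CC(=O)N(C)[c:4]1[cH:3][n:1](C)[n:7][n:2]1`. As drawn, from left to right, this step is a ring closure of an alpha-diazoimine to a 1,2,3-triazole.

On the left, C4 carries three partners: N2 of the diazo unit, C3, and an amide nitrogen that bears a methyl group and an acetyl group. C3 carries one hydrogen and a double bond to N1, and N1 carries a methyl group. The imine and the diazo unit therefore share the C3-C4 link. Inside the diazo unit, N2 bears the formal plus charge and the terminal N7 bears the formal minus charge.

On the right stands a neutral molecule with no formal charges, built on a five-membered ring of two carbons and three nitrogens. Read round the ring, the atoms run C4, C3, N1, N7, N2. The one new bond is N1-N7, which joins the imine nitrogen to the terminal diazo nitrogen and closes the ring. As drawn, nothing breaks outright. N1-C3 and C4-N2 drop to single bonds, and C3-C4 rises to a double bond. N1 now has three single bonds: to its methyl group, to C3 and to N7.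

The energies are electronic, in the gas phase; each reaction energy is taken between the reactant and the product, each at its lowest located minimum; both levels are run on one set of geometries, from B3LYP-D3(BJ)/def2-SVP. The reaction energy of this step is -30.7 kcal/mol at M06-2X/def2-TZVP, -32.1 kcal/mol at ωB97M-V/def2-TZVP; that is a shift of -1.4 kcal/mol. Over 92 counted steps of this class, the median shift is -2.4 kcal/mol and eight of ten fall between -2.9 kcal/mol and -1.8 kcal/mol; among those counted, this step lies over that span. As to a further step of the class, the reaction energy at ωB97M-V/def2-TZVP is estimated as the one at M06-2X/def2-TZVP less 2.4 kcal/mol; the margin is 0.6 kcal/mol, as far as that span reaches from the median; it is the shift's spread that the margin measures: how near either level comes to the true value is another matter. Worked on this step, -30.7 kcal/mol less 2.4 kcal/mol makes -33.1 kcal/mol; at ωB97M-V/def2-TZVP the calculation gives -32.1 kcal/mol, a gap of 1.0 kcal/mol, outside the margin.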